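`COC(=O)c1cc[c:7]([N+:3]#[C-:8])cc1>>COC(=O)c1cc[c:7]([C:8]#[N:3])cc1`

`CN(C)c1cc[c:7]([N+:3]#[C-:8])cc1>>CN(C)c1cc[c:7]([C:8]#[N:3])cc1`

The two reactions drawn here belong to one class: read from left to right, each is a rearrangement of an isocyanide to a nitrile.

The single change between the two structures is one group on the benzene ring: a methoxycarbonyl group in the 4-(methoxycarbonyl)phenyl member, a dimethylamino group in the 4-(dimethylamino)phenyl member. The methoxycarbonyl group is attached to the ring through its carbonyl carbon, the dimethylamino group through its nitrogen, which bears two methyl groups. Each reactant is a benzene ring with two substituents: the changed group and an isocyano group, attached through N3 to the ring carbon C7. In the isocyano group, N3 carries a formal positive charge, the terminal carbon C8 carries a formal negative charge, and a triple bond joins the two atoms. In both reactions the C7-N3 bond breaks and the C7-C8 bond forms. The changed group stands on the ring carbon opposite C7, three ring bonds away; it is attached to no reacting atom and to no ring atom next to C7. The products are the two para-substituted benzonitriles: C7 carries C8, N3 is the terminal atom of the cyano group, and neither atom bears a formal charge.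

The kind of energy and the medium stay the same throughout: electronic energy, in the gas phase; a gap is called only where it is larger than 1.0 kcal/mol; both members' barriers are counted from the reactant at its lowest located minimum; each structure is the one optimised at B3LYP-D3(BJ)/def2-SVP, whatever the level of its energy.

The 4-(methoxycarbonyl)phenyl member comes to a barrier of 42.4 kcal/mol at B3LYP-D3(BJ)/def2-SVP, the 4-(dimethylamino)phenyl member to one of 41.1 kcal/mol; between the two lies a gap of 1.3 kcal/mol, the 4-(dimethylamino)phenyl member being the lower.

At ωB97M-V/def2-TZVP, the 4-(methoxycarbonyl)phenyl member has a barrier of 37.4 kcal/mol and the 4-(dimethylamino)phenyl member one of 36.6 kcal/mol; with 0.8 kcal/mol between the two, the barriers are too close to call.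

With the change of level the 4-(methoxycarbonyl)phenyl member's barrier moves by -5.0 kcal/mol and the 4-(dimethylamino)phenyl member's by -4.5 kcal/mol; taken as the 4-(dimethylamino)phenyl member's barrier less the 4-(methoxycarbonyl)phenyl member's, the gap is -1.3 kcal/mol at B3LYP-D3(BJ)/def2-SVP and -0.8 kcal/mol at ωB97M-V/def2-TZVP, a move of 0.5 kcal/mol.

Over 134 counted pairs, made of 132 reactions of this class, the sizes of the moves have these medians: 5.0 kcal/mol for a barrier, 0.1 kcal/mol for a gap; for eight of ten gaps the move is 0.3 kcal/mol or less; counted over the 17 pairs whose gap is called at B3LYP-D3(BJ)/def2-SVP: the same order at ωB97M-V/def2-TZVP in 7, the other order in none, too close to call in 10; the count holds this pair too.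

Turning to a further pair of the class, carry the gap over from B3LYP-D3(BJ)/def2-SVP to ωB97M-V/def2-TZVP unchanged and allow 0.3 kcal/mol, which covers eight cases of ten; a single barrier is another matter: its median move, 5.0 kcal/mol, is at least twice the gap's, 0.1 kcal/mol; the 0.3 kcal/mol comes from the spread of the gaps' moves and holds nothing of the error of either level.

Here the gap moves by 0.5 kcal/mol and so lies beyond the 0.3 kcal/mol that eight of ten keep; the 4-(dimethylamino)phenyl member has the lower barrier at B3LYP-D3(BJ)/def2-SVP; at ωB97M-V/def2-TZVP the two are too close to call.

How often such an estimate holds was counted on some computed cases of the class; for further cases it may hold less often.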